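`CN(C)C(=O)[CH:2]=[N+:5]=[N-:9].FC(F)(F)[C:3]#[C:1]C(F)(F)F`

C2 carries one hydrogen and the dimethylamide group. N5 and N9 run on from C2 as the diazo chain, with a formal plus on N5 and a formal minus on N9. C3 and C1 are the two alkyne carbons, and each bears a trifluoromethyl group. Here is the step as drawn: `CN(C)C(=O)[CH:2]=[N+:5]=[N-:9].FC(F)(F)[C:3]#[C:1]C(F)(F)F>>CN(C)C(=O)[C@@H:2]1[N:5]=[N:9][C:1](C(F)(F)F)=[C:3]1C(F)(F)F`.

I read the bonds next. Two bonds must form: C2-C3 and N9-C1. C2-N5 drops to a single bond in the drawn product. C3-C1 goes from triple to double as drawn. The product ring holds five atoms: C2, N5, N9, C1 and C3. As drawn, from left to right, this step is a 1,3-dipolar cycloaddition of a diazo compound to an alkyne.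

Now I look at what the structures promised. The forecaster reasoned that the dimethylamide group would make the diazo carbon somewhat less nucleophilic. It reasoned that the two trifluoromethyl groups would make the alkyne strongly electron-poor and very reactive. The forecaster judged that this pairing should give a fairly low barrier. For the energy of the whole step, the forecaster reasoned that two pi bonds would give way to two new sigma bonds. It expected the step to release a great deal of energy.

I need a number for the climb. The level is ωB97M-V/def2-TZVP//B3LYP-D3(BJ)/def2-SVP in the gas phase, the energies are given in electronic energy and a barrier is counted from the separated molecules, unless something else is named. The calculation gives a 9.2 kcal/mol barrier at ωB97M-V/def2-TZVP//B3LYP-D3(BJ)/def2-SVP in the gas phase, in electronic energy, above the separated molecules. The blind forecast of 13.0 kcal/mol for the barrier in electronic energy above the separated molecules at ωB97M-V/def2-TZVP//B3LYP-D3(BJ)/def2-SVP in the gas phase lies 3.8 kcal/mol over the calculated value.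

I keep the geometries and change the method. On the geometries optimised at B3LYP-D3(BJ)/def2-SVP, the saddle point's and those of the minima on both sides, the barrier in electronic energy above the separated molecules in the gas phase comes to 4.5 kcal/mol at B3LYP-D3(BJ)/def2-SVP, 9.2 kcal/mol at B3LYP-D3(BJ)/def2-TZVP, 7.4 kcal/mol at M06-2X/6-311+G(d,p) and 9.2 kcal/mol at ωB97M-V/def2-TZVP. I compare two of these with the geometry's own level. Set against B3LYP-D3(BJ)/def2-SVP, B3LYP-D3(BJ)/def2-TZVP//B3LYP-D3(BJ)/def2-SVP raises the barrier, counted from the separated molecules, by 4.7 kcal/mol; both barriers are in electronic energy in the gas phase. I take the other method next. Set against B3LYP-D3(BJ)/def2-SVP, M06-2X/6-311+G(d,p)//B3LYP-D3(BJ)/def2-SVP raises the barrier, counted from the separated molecules, by 2.9 kcal/mol; both barriers are in electronic energy in the gas phase.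

I add a surrounding medium last. Going from the gas phase to a conductor-like polarizable continuum model of acetonitrile at B3LYP-D3(BJ)/def2-SVP, in electronic energy, moves the barrier, counted from the separated molecules, by 0.1 kcal/mol: the two values count as about the same. A second model of that medium comes next. Going from the gas phase to the SMD (solvation model based on density) continuum model of acetonitrile at B3LYP-D3(BJ)/def2-SVP, in electronic energy, lowers the barrier, counted from the separated molecules, by 1.1 kcal/mol. Now I change the medium. Going from the gas phase to a conductor-like polarizable continuum model of toluene at B3LYP-D3(BJ)/def2-SVP, in electronic energy, moves the barrier, counted from the separated molecules, by 0.0 kcal/mol: the two values count as about the same. One model remains. Going from the gas phase to the SMD (solvation model based on density) continuum model of toluene at B3LYP-D3(BJ)/def2-SVP, in electronic energy, moves the barrier, counted from the separated molecules, by 0.2 kcal/mol: the two values count as about the same.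

That leaves the place where the step leads. I get a -46.4 kcal/mol reaction energy at B3LYP-D3(BJ)/def2-SVP in the gas phase, in electronic energy, between the minima at the two ends of the path. I also find a -50.9 kcal/mol reaction energy at ωB97M-V/def2-TZVP//B3LYP-D3(BJ)/def2-SVP in the gas phase, in electronic energy, between the minima at the two ends of the path. The step shows a -56.6 kcal/mol reaction energy at ωB97M-V/def2-TZVP//B3LYP-D3(BJ)/def2-SVP in the gas phase, in electronic energy, between the separate, relaxed molecules of the two sides. The blind forecast of -50.0 kcal/mol for the reaction energy in electronic energy between the separate, relaxed molecules of the two sides at ωB97M-V/def2-TZVP//B3LYP-D3(BJ)/def2-SVP in the gas phase lies 6.6 kcal/mol over the calculated value.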